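Notes to self. Start with `N#[C:5][CH:2](C[C:8](O)=[O:12])[OH:3]>>N#[C:5][C:8](O)(C[CH:2]=[O:3])[OH:12]`. H3 is the hydrogen of the alcohol hydroxyl group, and O3 is the oxygen it sits on. C2 is the carbon under that hydroxyl group: it carries O3, the cyano group, one hydrogen and the methylene link. C5 is the cyano carbon, triple-bonded to its nitrogen and single-bonded to C2. C8 is the carboxylic acid carbon at the other end of the methylene link, and O12 is its carbonyl oxygen. The acid's own hydroxyl group carries no label and stays where it is.

Now `C/[C:10](N)=[CH:7]/C[N:6]=[C:9]=O>>C[C@@:10]1(N)[C:9](=O)[N:6]2C[C@@H:7]21`. C10 and C7 are the two alkene carbons. C10 bears a methyl group and an amino group; C7 bears one hydrogen and a methylene group. That methylene group leads to N6, the nitrogen of an isocyanate group. C9 is the isocyanate carbon, double-bonded to N6 on one side and to an unlabelled oxygen on the other.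

Changes in the first reaction. The cyano group migrates: C2-C5 breaks and C8-C5 forms. The hydroxyl hydrogen goes the same way: O3-H3 breaks and O12-H3 forms. C2-O3 rises to a double bond and C8-O12 drops to a single bond. Two bonds form and two break. At the saddle point the reacting atoms H3, O3, C2, C5, C8 and O12 form a ring of six atoms. The product `N#[C:5][C:8](O)([OH:12])C[CH:2]=[O:3]` has an aldehyde group at C2 that the reactant lacked, and C8 now holds two hydroxyl groups, the cyano group and the methylene link. The carboxylic acid group and the alcohol are gone. The chain is open on both sides of the arrow.

Changes in the second reaction. C10-C9 forms and C7-N6 forms. C10-C7 drops to a single bond and N6-C9 drops to a single bond. Two bonds form and none breaks. At the saddle point the reacting atoms C10, C9, N6 and C7 form a ring of four atoms. The product `C[C@@:10]1(N)[C:9](=O)[N:6]2C[C@@H:7]21` is bicyclic. One ring has four members, with a carbonyl carbon next to nitrogen: a lactam. The other ring has three members: the nitrogen, the methylene carbon and the former alkene carbon that carried one hydrogen. The two rings share the new carbon-nitrogen bond. C10 ends with four substituents: methyl, amino, C9 and C7. Alkene and isocyanate are gone; the oxygen on C9 stays double-bonded. C10 and C7 are both drawn as stereocentres in the product.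

Alike, read off the drawings: each reactant is an open chain with a methylene group between its two reacting ends, each has a carbon-oxygen double bond among its groups, each contains nitrogen, and each makes one new carbon-carbon bond. Not alike: the first reaction moves two groups along a chain and leaves it open, the second closes two rings. The first swaps an acid and an alcohol for an aldehyde and a geminal diol, the second swaps an alkene and an isocyanate for a fused lactam. The first cuts two bonds, the second cuts none. The ring of reacting atoms counts six in one and four in the other.

On the hydrogens and the molecule count, in the first reaction a hydrogen is among the atoms whose bonds form or break, in the second reaction none is; both start from one molecule and end as one. Each barrier is counted from the minimum at the reactant end of the path; all stand at ωB97M-V/def2-TZVP on geometries from B3LYP-D3(BJ)/def2-SVP in the gas phase. Temperature 298.15 K; zero-point and thermal terms from a frequency calculation at B3LYP-D3(BJ)/def2-SVP. From electronic energy to free energy, the first reaction's barrier in kcal/mol reads 60.6 (electronic energy), 57.6 (zero-point energy added), 57.5 (enthalpy), 57.9 (free energy, harmonic, 1 atm), 57.7 (free energy, low modes after Grimme, 1 M). The second reaction's barrier in kcal/mol: electronic energy 59.5; with zero-point energy 59.3; enthalpy 58.1; free energy (harmonic, 1 atm) 61.9; free energy (low modes after Grimme, 1 M) 61.0. From 1 atm to 1 M neither free-energy barrier moves: in each reaction one species becomes one saddle point. Apart from the standard state, the last step moves the first reaction's barrier by -0.2 and the second's by -0.9 kcal/mol: the low modes' treatment after Grimme.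

Cyano-and-hydrogen shift against double ring closure: in electronic energy the first reaction's barrier is the higher by 1.1 kcal/mol; in free energy (low modes after Grimme, 1 M) the second reaction's is, by 3.3 kcal/mol: the order has turned round. Taking the shift and the ring closure one step at a time, zero-point energy shifts the first reaction's barrier by -3.0 and the second reaction's by -0.2 kcal/mol; 2.8 kcal/mol lies between the two steps, and the lower one is the first reaction's. Counting bonds to hydrogen off the drawings gives five in the hydroxy acid (one on the carbinol carbon, two on the methylene link, two in hydroxyl groups) and eight in the isocyanate (three methyl, two amino, one on the alkene, two methylene); the first reaction has five modes above 2,500 cm-1 in the reactant and four at the saddle point; the second has eight and eight; in both the first count equals the number of bonds to hydrogen atoms. With O3-H3 the bond to hydrogen that breaks, the modes above 2,500 cm-1 move the first reaction's barrier by -5.2 and the second's by -0.1 kcal/mol: the first reaction's part is the lower by 5.1 kcal/mol; all other modes together move the first's by +2.2 and the second's by -0.1 kcal/mol. One drawing has a hydroxyl hydrogen on the move, the other keeps every hydrogen on its atom, and the zero-point step is the lower where a hydrogen is among the atoms whose bonds form or break, as in 79 of 100 pairs of this kind. The modes above 2,500 cm-1 are the stretches of the bonds to hydrogen; in the first reaction the hydrogen whose bond breaks has no such stretch at the saddle point, and that stretch's zero-point energy comes off the barrier. For the oxygen-to-oxygen hop of the hydroxyl hydrogen, among the 445 reactions from one molecule, where a hydrogen goes from oxygen to oxygen, the zero-point step has a median of -3.3 and its first and last tenth at -4.4 and -1.8 kcal/mol: the first reaction's, -3.0 kcal/mol, lies between these two tenths. Ring closure over four atoms, with every hydrogen left on its atom, is the other family: among the 2,894 reactions from one molecule with no hydrogen among the atoms whose bonds form or break, whose changing bonds close a ring of four, the zero-point step has a median of -1.9 and its first and last tenth at -3.3 and -0.8 kcal/mol: the second reaction's, -0.2 kcal/mol, lies above the last.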